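`C[Si](C)(C)C[C:2]#[C:8][C@@H:3](C)[O:5][CH:4]=[CH2:7]`

The alkyne carbon C2 carries a trimethylsilylmethyl group, and its partner C8 is joined to C3, which bears a methyl group, a hydrogen and the oxygen O5. That oxygen also carries a vinyl group, made up of C4 and the terminal methylene carbon C7. The reaction as drawn is `C[Si](C)(C)C[C:2]#[C:8][C@@H:3](C)[O:5][CH:4]=[CH2:7]>>C[Si](C)(C)C[C:2]([CH2:7][CH:4]=[O:5])=[C:8]=[CH:3]C`. C7-C2 forms and O5-C3 breaks. In the same step, C4-O5 rises to a double bond, C7-C4 drops to a single bond, C2-C8 drops from a triple to a double bond, and C3-C8 gains double-bond character. The reacting atoms form a ring of six atoms at the transition state. As drawn, from left to right, this step is a propargyl Claisen-type [3,3]-sigmatropic rearrangement to an allene. In the computed transition state, the group on the carbon losing its bond to oxygen is pseudo-equatorial: seen along the breaking bond, it lies farther than that carbon's hydrogen from the carbon beyond the oxygen; the pseudo-axial arrangement was not computed, so this barrier is that of the pseudo-equatorial arrangement alone and is not shown to be the reaction's lowest.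

The forecaster reasoned that no charged intermediates would take part. The forecaster judged the groups on the reacting atoms to be mild. The methyl group on C3 should slightly ease the loosening of the carbon-oxygen bond. The forecaster expected the trimethylsilylmethyl group to bring a small gain and a small cost at C2 that would roughly cancel. The barrier should sit close to that of a simple aliphatic vinyl ether rearrangement. It should lie a touch above that because the linear alkyne would have to bend toward the allene geometry. The forecaster reasoned that a carbon-oxygen single bond and a carbon-carbon triple bond would be exchanged for a strong carbonyl double bond, a new carbon-carbon single bond and an allene. The forecaster expected the allene to give back some of the driving force, so that the step would be less exothermic than its all-alkene analogue but still clearly downhill.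

Now the height of the climb. What follows is electronic energy at ωB97M-V/def2-TZVP on geometries from B3LYP-D3(BJ)/def2-SVP in the gas phase wherever nothing else is named, with each barrier counted from the reactant at its lowest located minimum. The calculation finds a barrier of 33.2 kcal/mol in electronic energy above the reactant at its lowest located minimum at ωB97M-V/def2-TZVP//B3LYP-D3(BJ)/def2-SVP in the gas phase. The blind forecast of 31.0 kcal/mol for the barrier in electronic energy above the reactant at its lowest located minimum at ωB97M-V/def2-TZVP//B3LYP-D3(BJ)/def2-SVP in the gas phase was 2.2 kcal/mol too low.

The same structures can be taken to other levels of theory. With the saddle point and the minima on both sides kept as optimised at B3LYP-D3(BJ)/def2-SVP, the barrier in electronic energy above the reactant at its lowest located minimum in the gas phase comes to 27.9 kcal/mol at B3LYP-D3(BJ)/def2-SVP, 34.8 kcal/mol at M06-2X/def2-TZVP, 34.6 kcal/mol at ωB97X-D/def2-SVP and 33.2 kcal/mol at ωB97M-V/def2-TZVP. Each of the other levels can also be set against the one that supplied the geometries. Going from B3LYP-D3(BJ)/def2-SVP to M06-2X/def2-TZVP//B3LYP-D3(BJ)/def2-SVP, in electronic energy in the gas phase, raises the barrier, counted from the reactant at its lowest located minimum, by 6.9 kcal/mol. In the same way, going from B3LYP-D3(BJ)/def2-SVP to ωB97X-D/def2-SVP//B3LYP-D3(BJ)/def2-SVP, in electronic energy in the gas phase, raises the barrier, counted from the reactant at its lowest located minimum, by 6.7 kcal/mol.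

What remains is where the step leads. The path ends with a reaction energy of -16.3 kcal/mol in electronic energy between the minima at the two ends of the path at ωB97M-V/def2-TZVP//B3LYP-D3(BJ)/def2-SVP in the gas phase. The same path has a reaction energy of -18.1 kcal/mol in electronic energy between the minima at the two ends of the path at B3LYP-D3(BJ)/def2-SVP in the gas phase. The step also has a reaction energy of -14.4 kcal/mol in electronic energy between the separate, relaxed molecules of the two sides at ωB97M-V/def2-TZVP//B3LYP-D3(BJ)/def2-SVP in the gas phase. The blind forecast of -13.0 kcal/mol for the reaction energy in electronic energy between the separate, relaxed molecules of the two sides at ωB97M-V/def2-TZVP//B3LYP-D3(BJ)/def2-SVP in the gas phase was 1.4 kcal/mol too high, which counts as a hit.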